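`Cl[C:1]#[N+:3][N-:4]c1ccccc1.COC(=O)OC[C:8]#[CH:7]>>COC(=O)OC[c:8]1[n:4](-c2ccccc2)[n:3][c:1](Cl)[cH:7]1`

`Cl[C:1]#[N+:3][N-:4]c1ccccc1.FC(F)C[C:8]#[CH:7]>>FC(F)C[c:8]1[n:4](-c2ccccc2)[n:3][c:1](Cl)[cH:7]1`

The two reactions shown share their class: either one, taken from left to right as drawn, is a 1,3-dipolar cycloaddition of a nitrile imine to an alkyne.

Both reactions start from the same nitrile imine: chlorine on C1, C1 triply bonded to N3, and a phenyl group on N4, with a positive formal charge on N3 and a negative one on N4. Its partner on the left-hand side is a terminal alkyne, C7 triply bonded to C8, with a hydrogen on C7 and a methylene carbon on C8. In the methoxycarbonyloxy member, that methylene carbon carries the methoxycarbonyloxy group through an oxygen atom. In the difluoromethyl member, it carries the difluoromethyl group through a carbon atom. That group is the one change from member to member.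

On the right-hand side of each reaction stands a single molecule with a ring of five atoms: C1, N3, N4, C8 and C7. This ring has two bonds that the left-hand side lacks, C1-C7 and N4-C8. The triple bonds C1-N3 and C7-C8 are gone, and each of those atom pairs stays joined by a ring bond. The formal charges on N3 and N4 are gone as well. The changed group is bonded to the methylene carbon, and the methylene carbon to C8: the group stands one carbon off an atom whose bonds change, on the alkyne on the left-hand side and on the ring on the right-hand side.

What is compared throughout is the electronic reaction energy in the gas phase; lower means more negative or less positive, and a lower member is named only where the two differ by more than 1.0 kcal/mol; at neither level is a structure relaxed again: reactants and products stand as optimised at B3LYP-D3(BJ)/def2-SVP; one definition serves both members: right-hand side less left-hand side, taken between the separate, relaxed molecules of the two sides.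

At B3LYP-D3(BJ)/def2-SVP the reaction energy of the methoxycarbonyloxy member is -117.0 kcal/mol and that of the difluoromethyl member -113.7 kcal/mol, so that the methoxycarbonyloxy member lies 3.3 kcal/mol lower.

Taken at B3LYP-D3(BJ)/def2-TZVP, the reaction energy is -108.0 kcal/mol in the methoxycarbonyloxy member's case and -104.6 kcal/mol in the difluoromethyl member's; the difference comes to 3.4 kcal/mol, and the lower value belongs to the methoxycarbonyloxy member.

On paper, the difluoromethyl member's reaction forwards and the methoxycarbonyloxy member's backwards add up to an exchange, whose energy is the difluoromethyl member's reaction energy less the methoxycarbonyloxy member's.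

Between B3LYP-D3(BJ)/def2-SVP and B3LYP-D3(BJ)/def2-TZVP the shifts in reaction energy are +9.0 kcal/mol for the methoxycarbonyloxy member, +9.1 kcal/mol for the difluoromethyl member; the difference between the two changes by 0.1 kcal/mol, from +3.3 kcal/mol to +3.4 kcal/mol.

In this class, where 114 pairs of 136 reactions are counted, by size, reaction energies shift by 8.6 kcal/mol in the median and differences change by 0.5 kcal/mol; eight in ten differences change by no more than 0.9 kcal/mol; ranking is possible at B3LYP-D3(BJ)/def2-SVP for 87 pairs: at B3LYP-D3(BJ)/def2-TZVP the ranking comes out the same in 85, opposite in none, too close to call in 2; this pair is part of that count.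

For one more pair from the class, no correction is applied: the difference at B3LYP-D3(BJ)/def2-SVP is taken over at B3LYP-D3(BJ)/def2-TZVP, and eight times out of ten that misses by 0.9 kcal/mol or less; in 85 of the 87 ranked pairs the lower member stays the same; one reaction energy alone shifts by 8.6 kcal/mol in the median, at least double the 0.5 kcal/mol of a difference; what is measured is the change of level, not the error of either level.

Carried over unchanged, this pair's difference would be off by 0.1 kcal/mol, within the 0.9 kcal/mol allowed; the ranking is the same both times: the methoxycarbonyloxy member lies lower at B3LYP-D3(BJ)/def2-SVP and at B3LYP-D3(BJ)/def2-TZVP.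

How often such an estimate holds was counted on some computed cases of the class; for further cases it may hold less often.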